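Which bonds have to be made and broken to get from left to right in `C[C:9]#[N+:4][CH-:2]/[C:1](C)=[N:6]/c1ccccc1F>>C[c:9]1[n:4][cH:2][c:1](C)[n:6]1-c1ccccc1F`?

As drawn, from left to right, this step is a ring closure of a C-imidoyl nitrile ylide to an imidazole.

Start with the labels: one bond forms, C9-N6, and no bond breaks as drawn. On the left stands an open chain whose backbone runs C9, N4, C2, C1, N6. C9 carries a methyl group and is triply bonded to N4, which bears the formal positive charge. N4 is singly bonded to C2, a carbon with one hydrogen and the formal negative charge. C2 is singly bonded to C1, which carries the second methyl group and is doubly bonded to N6. N6 bears a fluorophenyl group, with the fluorine ortho to the ring carbon attached to N6. On the right stands a neutral imidazole, a five-membered ring in which the new C9-N6 bond joins the two ends of that backbone. Read in one Kekulé form of the ring, C2-C1 rises to a double bond, C1-N6 drops to a single bond, and C9-N4 drops to a double bond. Neither formal charge remains on the right.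

Each reaction energy is taken between the reactant and the product, each at its lowest located minimum; all energies are electronic energies in the gas phase; the two levels differ in how the energy is computed, not in the structures: the geometries are those of B3LYP-D3(BJ)/def2-SVP. At B3LYP-D3(BJ)/def2-SVP this step's reaction energy is -55.5 kcal/mol; at ωB97M-V/def2-TZVP it is -62.7 kcal/mol; that is a shift of -7.2 kcal/mol. Among the 43 steps counted for this class, the median shift is -6.6 kcal/mol and eight of ten fall between -7.4 kcal/mol and -6.0 kcal/mol; among those counted, this step lies inside that span. For a further step in this class, its reaction energy at B3LYP-D3(BJ)/def2-SVP less 6.6 kcal/mol stands for the one at ωB97M-V/def2-TZVP, with a margin of 0.8 kcal/mol, as far as that span reaches from the median; that margin is on the change of level alone. For this step the rule yields -55.5 kcal/mol less 6.6 kcal/mol, that is -62.1 kcal/mol, where ωB97M-V/def2-TZVP gives -62.7 kcal/mol; the difference, 0.6 kcal/mol, is inside the margin.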